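`[NH:1]([C:8]([C:3]([O:6]CC)=[O:9])=[O:7])[c:5]1c(=O)c(ccc[cH:2]1)-c1ccccc1`

An ethyl ester carbonyl at C3 and the oxygen O7 sit on C8, while H1 and a tropone ring, joined at C5 and carrying a phenyl group, sit on N1: `[NH:1]([C:8]([C:3]([O:6]CC)=[O:9])=[O:7])[c:5]1c(=O)c(ccc[cH:2]1)-c1ccccc1`. No bond forms or breaks: this is a rotation about the carbon-nitrogen bond in an N-aryl amide. The moving part is C8-N1, about which the carbonyl side turns against the nitrogen side. The source of both geometries and energies is the neural network potential OrbMol v2.

Given the structures, the kind of step and a remark on the starting form, and no number, the forecaster judged C8-N1 an amide bond whose carbonyl also carried an ester, with C8 electron-poor and pulling on the nitrogen lone pair while the tropone ring competed for it as a good acceptor. It therefore took the double-bond character to be normal or slightly reduced, and it set the full cost of rotation from the stable rotamer on that basis. The start, with H1 beside O7, looked to it like the unusual rotamer: the ring was pushed toward C3, which promised crowding and some twist, and the contact between H1 and O7 was poor. The end placed C5 beside O7, the normal arrangement, with H1 pointing toward O9 and the tropone oxygen in a bifurcated hydrogen bond, the ring hydrogen on C2 able to touch O7, and the carbonyl and ring dipoles opposed, so it judged the end clearly lower. It took the barrier from the higher start as the full rotation cost minus that gap, and it reasoned that the hydrogen bond from H1 to the tropone oxygen could partly survive at the saddle and keep the barrier from climbing further. At the saddle it pictured the lone pair leaving the carbonyl and N1 pyramidalizing, which would stretch C8-N1 toward a single bond to an acyl carbon.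

The calculation then gave its own account. Gas-phase electronic energy is meant, measured from the first minimum. The step crosses a 10.7 kcal/mol barrier. The barrier is that of a single initial conformer. The end lies 7.1 kcal/mol below the start, and the profile also carries 17.8 kcal/mol for the reverse step. The forecast of 12.0 kcal/mol for the barrier proved 1.3 kcal/mol too high. On end minus start the forecaster said -6.0 kcal/mol, which is 1.1 kcal/mol too high.

The geometry tells the path in order. The side of O7 is held by H1 in the form it leaves and by C5 in the form it reaches. The dihedral angle O7-C8-N1-H1 is about 20° in the form it leaves, 118° in the transition structure and about 180° in the form it reaches. At the saddle point the torsion O7-C8-N1-C5 comes to -110°; it is about -175° in the form it leaves and about 0° in the form it reaches. At the transition state both groups on N1 lean away from O7, one on each face of the carbonyl plane. Just one of the two ways over the top was computed. In the form it leaves the total of the bond angles around N1 is 359°, at the saddle point about 345°, in the form it reaches 360°. C8-O7 is 1.21 Å in the form it leaves, 1.19 Å in the transition state and 1.21 Å in the form it reaches. H1···O9 is 3.9 Å in the form it leaves, 2.8 Å at the saddle and 2.2 Å in the form it reaches. The group joined through C3-C8 turns as well: the departure from flat about C3-C8 moves from about 65° through about 10° at the transition state to about 0°. The departure from flat about N1-C5 is about 35° in the form it leaves, about 35° at the saddle point and about 5° in the form it reaches. At the saddle point C8-N1 measures 1.42 Å; it is 1.37 Å in the form it leaves and 1.36 Å in the form it reaches. On the axis at the saddle point the forecaster said 1.43 Å, which is 0.01 Å too long. OrbMol v2 was built to copy ωB97M-V in def2-TZVPD.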